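`C=[C:6]1[C:2](=O)[NH:1][CH2:4]1`

The bonds to follow are C2-C6, C4-N1, C4-C6 and N1-C2, all in `C=[C:6]1[C:2](=O)[NH:1][CH2:4]1>>C=[C:6]=[CH2:4].O=[C:2]=[NH:1]`. What changes in this step is this: a carbon-carbon bond breaks, a carbon-nitrogen bond breaks, a carbon-carbon single bond becomes a double bond and a carbon-nitrogen single bond becomes a double bond; the class of this step holds steps that start from one molecule, taken from two public data sets and computed anew, that share one pattern of such changes with it. For the class it counts which bonds change and which of them share an atom, nothing else in the molecule; no member has more than 9 non-hydrogen atoms.

The starting molecule, `C=[C:6]1[C:2](=O)[NH:1][CH2:4]1`, is a four-membered lactam, its ring running C6, C2, N1, C4 and back to C6. C2 is the carbonyl carbon: it carries a double bond to oxygen and is joined to N1 and C6 in the ring. N1 bears one hydrogen. C4 is a methylene carbon between N1 and C6. C6 bears no hydrogen and carries an exocyclic double bond to a terminal methylene carbon that has no label.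

Two ring bonds break in the same step: C2-C6 and C4-N1. These two share no atom. C4-C6 shares one atom with each of them, and N1-C2 does the same. One ring molecule becomes two open-chain molecules. C4-C6 rises to a double bond, and C6 now has two double bonds, one to C4 and one to the unlabelled methylene carbon: that is allene, `C=C=C`. N1-C2 rises to a double bond, and C2 now has two double bonds, one to N1 and one to oxygen: that is isocyanic acid, `N=C=O`.

Both barriers count from the minimum at the reactant end of the path, at B3LYP-D3(BJ)/def2-SVP, with geometries and harmonic frequencies of that level, as an ideal gas at 298.15 K and 1 atm; in this class one molecule passes through the saddle point. The Gibbs free energy of activation is the electronic barrier plus the changes in zero-point energy and thermal enthalpy, plus the entropy term, which is minus the temperature times the change in entropy. For this step the calculation gives 62.0 kcal/mol in electronic energy and 57.9 kcal/mol in free energy: its correction is -4.1 kcal/mol. By itself the entropy term is -1.0 kcal/mol: on one molecule's way to the saddle point, translation and nearly all rotation stay as they were. Counted over 77 of the class's steps, the correction has a median of -3.5 kcal/mol; the middle four fifths reach from -4.7 kcal/mol to -2.2 kcal/mol; the step told here lies inside that range. Taking 3.5 kcal/mol off the electronic barrier of each of these steps gave the one in free energy to within 1.3 kcal/mol in at least four cases in five: the margin to keep. Checked on this step itself: 58.5 kcal/mol from the rule, 57.9 kcal/mol from the calculation, a distance of 0.6 kcal/mol, inside the margin.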